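`O=c1o[cH:6][c:7](C(F)(F)F)[cH:2][cH:5]1.C[C:4]#[C:3]Br>>C[C:4]1=[C:3](Br)[C@@H:5]2C(=O)O[C@H:6]1[C:7](C(F)(F)F)=[CH:2]2`

`CO[c:7]1[cH:2][cH:5]c(=O)o[cH:6]1.C[C:4]#[C:3]Br>>CO[C:7]1=[CH:2][C@H:5]2C(=O)O[C@@H:6]1[C:4](C)=[C:3]2Br`

The pair shown is made of two reactions of a single class: from left to right as drawn, a Diels-Alder reaction of a 2-pyrone with an alkyne each time.

The single change between the two structures is the group on C7: a trifluoromethyl group in the trifluoromethyl member, a methoxy group in the methoxy member. On the left-hand side of each reaction stand two separate molecules. One is the pyrone, a six-membered ring made up of the carbonyl carbon, the ring oxygen, C6, C7, C2 and C5. The other is the alkyne, whose triple bond C3-C4 carries bromine on C3 and a methyl group on C4. The right-hand side holds one molecule, a bicycle in which C5 and C6 are joined by three two-atom bridges: C2 and C7, C3 and C4, and the carbonyl carbon with the ring oxygen. In both members the right-hand side has two new bonds, C5-C3 and C6-C4. No link between two atoms is gone. C3-C4 drops to a double bond, C5-C2 and C7-C6 drop to single bonds, and C2-C7 rises to a double bond. The changed group stands on C7 on both sides. C7 is an end of C2-C7 and of C7-C6, and it is next to C6, which carries the new bond C6-C4. C2 stands between C7 and C5, the atom that carries the new bond C5-C3.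

A difference of 1.0 kcal/mol or less is too close to call; above that, the lower reaction energy is the more negative or less positive one; only the medium changes; the reaction energies stay electronic and at B3LYP-D3(BJ)/def2-SVP; the four numbers rest on the structures optimised in the gas phase; both reaction energies are defined alike: the difference between the separate, relaxed molecules of the two sides, with the left-hand side subtracted. In the gas phase the trifluoromethyl member shows a reaction energy of -43.2 kcal/mol, the methoxy member one of -47.5 kcal/mol; the difference comes to 4.3 kcal/mol, and the lower value belongs to the methoxy member. Taken in a conductor-like polarizable continuum model of toluene, the reaction energy is -42.6 kcal/mol in the trifluoromethyl member's case and -46.5 kcal/mol in the methoxy member's; the methoxy member's reaction energy is the lower of the two, by 3.9 kcal/mol. Subtracting the trifluoromethyl member's reaction energy from the methoxy member's gives the energy of a formal exchange: the methoxy member's reaction forwards, the trifluoromethyl member's backwards. The shifts from the gas phase to the conductor-like model of toluene are +0.6 kcal/mol (the trifluoromethyl member) and +1.0 kcal/mol (the methoxy member); the difference reads -4.3 kcal/mol in the gas phase and -3.9 kcal/mol in the conductor-like model of toluene and so changes by 0.4 kcal/mol. Within the class (533 counted pairs from 315 reactions), one reaction energy shifts by 1.1 kcal/mol and a pair's difference by 0.3 kcal/mol (median sizes); in eight pairs out of ten the difference changes by 0.5 kcal/mol at most; a lower member can be named in the gas phase in 414 pairs: in the conductor-like model of toluene the same member is lower in 395, the other in none, and the call is too close in 19; this pair is part of that count. If the pair is a new one of this class, the difference in the gas phase is kept as the estimate in the conductor-like model of toluene, with 0.5 kcal/mol either way covering eight cases out of ten; of the 414 ranked pairs the ranking survives in 395; single reaction energies are shifted at least twice as much, 1.1 kcal/mol against 0.3 kcal/mol in the median; what is measured is the change of medium, not the error of the continuum model. For this pair the rule is off by 0.4 kcal/mol, a miss within the 0.5 kcal/mol that covers eight pairs in ten; and the methoxy member keeps the lower reaction energy from the gas phase to the conductor-like model of toluene.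

How often such an estimate holds was counted on some computed cases of the class; for further cases it may hold less often.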